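`Cl[C:3]([CH:7]=[C:2]=[O:9])=[O:10].FC(F)[CH:4]=[O:6]>>FC(F)[C@H:4]1[O:10][C:3](Cl)=[CH:7][C:2](=[O:9])[O:6]1`

`c1ccc([C:3]([CH:7]=[C:2]=[O:9])=[O:10])cc1.FC(F)[CH:4]=[O:6]>>FC(F)[C@@H:4]1[O:10][C:3](c2ccccc2)=[CH:7][C:2](=[O:9])[O:6]1`

Taken from left to right as drawn, the one reaction is a [4+2] cycloaddition of an alpha-oxoketene with a carbonyl compound to a 1,3-dioxin-4-one and so is the other.

The chloro member and the phenyl member share one aldehyde partner and one reacting framework. On the left-hand side of each reaction stand two separate molecules: the alpha-oxoketene and an aldehyde with a difluoromethyl group on its carbonyl carbon. In the alpha-oxoketene, C7 bears one hydrogen and links the ketene carbon C2, double-bonded to O9, to the carbonyl carbon C3, double-bonded to O10. The aldehyde brings its carbonyl carbon C4, double-bonded to O6. On the right-hand side of each reaction stands one molecule with a six-membered ring. That ring runs through O10, C3, C7, C2, O6 and C4. Two bonds form, O10-C4 and C2-O6. O10-C3 drops to a single bond, C7-C2 drops to a single bond and C4-O6 drops to a single bond, while C3-C7 rises to a double bond. The one changed group stands on C3: a chlorine atom in the chloro member, a phenyl ring in the phenyl member. On the left-hand side, C3 carries this group beside its carbonyl oxygen O10 and C7; on the right-hand side, it carries the group as a ring atom. C3 is itself an atom whose bonds change, and it stands next to O10, one end of the new O10-C4 bond.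

The level B3LYP-D3(BJ)/def2-SVP and electronic energy are common to the four reaction energies; in the solvent model no structure is relaxed again: reactants and products stand as optimised in the gas phase; both reaction energies are defined alike: the difference between the separate, relaxed molecules of the two sides, with the left-hand side subtracted; a difference of 1.0 kcal/mol or less is too close to call; above that, the lower reaction energy is the more negative or less positive one.

For the reaction energy in the gas phase the calculation returns -22.3 kcal/mol for the chloro member and -37.1 kcal/mol for the phenyl member, so that the phenyl member lies 14.8 kcal/mol lower.

Taken in a conductor-like polarizable continuum model of toluene, the reaction energy is -21.8 kcal/mol in the chloro member's case and -36.5 kcal/mol in the phenyl member's; the phenyl member's reaction energy is the lower of the two, by 14.7 kcal/mol.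

The difference, the phenyl member's reaction energy less the chloro member's, is itself a reaction energy: that of a formal exchange, the phenyl member's reaction run forwards and the chloro member's run backwards.

As the medium changes, the chloro member's reaction energy shifts by +0.5 kcal/mol, the phenyl member's by +0.6 kcal/mol: the difference goes from -14.8 kcal/mol to -14.7 kcal/mol, a change of 0.1 kcal/mol.

From 468 reactions of this class 824 pairs were formed and counted: a pair's difference changes by a median of 0.3 kcal/mol, against 0.9 kcal/mol for a reaction energy alone, both as sizes; in eight pairs out of ten the change is 0.6 kcal/mol or less; of 551 pairs with a lower member in the gas phase, that member is still the lower in the conductor-like model of toluene in 524, the other one in none, and the call is too close in 27; that count includes this pair.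

Looking ahead to the next pair of this class, the difference in the conductor-like model of toluene can be put equal to the one in the gas phase, a rule that is off by 0.6 kcal/mol or less eight times out of ten; of the 551 ranked pairs the ranking survives in 524; one reaction energy alone shifts by 0.9 kcal/mol in the median, at least double the 0.3 kcal/mol of a difference; the counts compare one setting with the other and give no verdict on the continuum model.

The rule, applied to this pair, misses by 0.1 kcal/mol, within the 0.6 kcal/mol allowed; the phenyl member stays the lower member, in the gas phase and in the conductor-like model of toluene.

How often such an estimate holds was counted on some computed cases of the class; for further cases it may hold less often.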